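Question: which bonds change in this step, and how far is its barrier corrected?

In the reactant `C[S@:4](=O)[O:6][CH2:8][C:2](Cl)=[CH2:9]`, S4 carries a methyl group and an oxo oxygen and is joined through O6 to the methylene carbon C8; C8 stands on C2, which bears a chlorine atom and a double bond to the terminal methylene C9. The product is `C[S@@:4](=O)([CH2:9][C:2](Cl)=[CH2:8])=[O:6]`. The step drawn here, read from left to right, is a [2,3] rearrangement of an allyl sulfinate to an allyl sulfone.

C9-S4 forms and C8-O6 breaks. O6-S4 rises to a double bond; S4 now bears two doubly bonded oxygens, the methyl group and C9. C9-C2 drops to a single bond and C2-C8 rises to a double bond; C8 is now the terminal methylene on the chlorine-bearing C2. The reacting atoms S4, O6, C8, C2 and C9 form a ring of five atoms at the saddle point.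

In this class one molecule passes through the saddle point; its barriers here are measured from the reactant at its lowest located minimum, at B3LYP-D3(BJ)/def2-SVP, gas phase, on that level's own geometries and harmonic frequencies. A barrier with zero-point energy is the electronic barrier plus the change in the energy that vibrations retain at absolute zero. A correction of -1.2 kcal/mol leads from this step's barrier of 37.6 kcal/mol in electronic energy to 36.4 kcal/mol with zero-point energy. Four in five of 48 counted steps of the class show a correction from -1.4 kcal/mol to -0.9 kcal/mol, median -1.1 kcal/mol; this step's correction lies inside that range. On a further step of the class take 1.1 kcal/mol off the electronic barrier and keep a margin of 0.3 kcal/mol: that held in at least four of five counted steps. Applied here the rule yields 36.5 kcal/mol, the calculation 36.4 kcal/mol; that leaves 0.1 kcal/mol, which is inside the margin.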